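`CC(=O)O/[C:3]([CH:6]=[CH2:7])=[CH:2]/[C:8](C)=[C:5]=O`

On the left an acetoxy group sits on C3, next to the vinyl group C6-C7, and a methyl group sits on C8, next to the ketene carbon C5: `CC(=O)O/[C:3]([CH:6]=[CH2:7])=[CH:2]/[C:8](C)=[C:5]=O>>CC(=O)O[C:3]1=[CH:6][CH2:7][C:5](=O)[C:8](C)=[CH:2]1`.

As drawn, from left to right, this step is a six-electron ring closure of a dienylketene to a cyclohexa-2,4-dienone.

The reactant is an open chain in which the double bonds C6-C7 and C2-C3 are linked through C3-C6, and C2 is linked through C8-C2 to the ketene unit. The two carbons that meet are C7, the methylene end of the vinyl group, and C5, the central carbon of the ketene, which carries the ketene oxygen. The product is a six-membered ring ketone in which C5 is the carbonyl carbon and C7 is the ring methylene beside it. C5-C7 is the one new bond, and it closes the ring. No bond is lost outright: the other drawn changes lie in the double bonds. C5-C8 drops to a single bond. C8-C2 rises to a double bond. C2-C3 drops to a single bond. C3-C6 rises to a double bond. C6-C7 drops to a single bond. On the product side the methyl group stands on one ring double bond, next to the carbonyl carbon, and the acetoxy group stands on the other, as an enol ester.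

For both reaction energies the reactant side's energy is taken off the product side's: a difference between the reactant and the product, each at its lowest located minimum; the class is one in which one molecule becomes another; everything here is at B3LYP-D3(BJ)/def2-SVP in the gas phase, the geometries and harmonic frequencies too; 298.15 K, every species an ideal gas at 1 atm. A correction of +3.6 kcal/mol leads from this step's reaction energy of -31.5 kcal/mol in electronic energy to -27.9 kcal/mol in free energy. This correction is made of +0.9 kcal/mol in zero-point energy and thermal enthalpy and +2.7 kcal/mol in the entropy term. For the 14,077 computed steps of whatever class in which one molecule becomes another, the largest with 26 non-hydrogen atoms, the median correction is 0.0 kcal/mol, four in five from -1.7 kcal/mol to +2.8 kcal/mol; a step of an unknown class can go by its electronic reaction energy alone, give or take 2.8 kcal/mol. Counting this class alone, 127 steps give a median correction of +3.4 kcal/mol, four in five between +2.6 kcal/mol and +4.3 kcal/mol; the step told here stands inside that range. On a further step of the class the estimate of the reaction energy in free energy is its electronic reaction energy plus 3.4 kcal/mol, give or take 0.9 kcal/mol (how far that range reaches from its median); the margins told here describe the correction's spread, not the reaction energy's accuracy. Worked on this step, the rule by the count of molecules keeps -31.5 kcal/mol; computed: -27.9 kcal/mol; 3.6 kcal/mol apart, outside the count's margin of 2.8 kcal/mol. The class's rule on this step: -31.5 kcal/mol plus 3.4 kcal/mol gives -28.1 kcal/mol, 0.2 kcal/mol from the computed -27.9 kcal/mol, inside the class's margin of 0.9 kcal/mol; of the two the class's rule lands nearer.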